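`CCC/[CH:8]=[S+:1]/[O-:4].C[C:3]#[C:5]Br`

Two bonds have to be made, C8-C5 and O4-C3, and neither stands on the left of the drawing. Nothing is drawn as broken outright, but other bonds change as well: C8-S1 drops to a single bond, and C5-C3, drawn triple on the left, is drawn double on the right. The step as drawn is `CCC/[CH:8]=[S+:1]/[O-:4].C[C:3]#[C:5]Br>>CCC[C@@H:8]1[S:1][O:4][C:3](C)=[C:5]1Br`. The step drawn here, read from left to right, is a 1,3-dipolar cycloaddition of a sulfine (a thiocarbonyl oxide) to an alkyne. A name proves little by itself, and the atoms have to carry the claim.

Check the left-hand partner atom by atom. C8 carries the propyl chain and a hydrogen and is bonded to S1. S1 bears the formal positive charge, and O4, bonded to S1, bears the formal negative charge. In the other partner C3 carries the methyl group and C5 carries the bromine. Now check the right-hand side. C8 is bonded to S1 and C5, S1 to O4, O4 to C3, and C3 to C5, so a ring closes through all of these atoms. Both formal charges are gone, C3 keeps its methyl group, C5 keeps its bromine, and C8 keeps its chain and is now a stereocentre.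

Distances and energies lie beyond the drawing, and only the calculation can supply them. Unless something else is named, an energy here is an electronic energy at B3LYP-D3(BJ)/def2-SVP in the gas phase, and a barrier is counted from the complex of the two partners. Bond orders are Wiberg bond orders in the IAO basis. How far apart do C8 and C5 stand, and O4 and C3, at the opening of the stretch? At 1% of the stretch of the path in which the bonds change the electronic energy at B3LYP-D3(BJ)/def2-SVP in the gas phase is 9.7 kcal/mol above the complex of the two partners, with C8-C5 at 2.73 Å (bond order 0.05), O4-C3 at 2.56 Å (0.05).

How high does the energy stand at the transition state itself? The climb comes out as a barrier in electronic energy above the complex of the two partners at B3LYP-D3(BJ)/def2-SVP in the gas phase that comes to 17.7 kcal/mol, and beside it stands a barrier in electronic energy above the complex of the two partners at ωB97M-V/def2-TZVP//B3LYP-D3(BJ)/def2-SVP in the gas phase that comes to 24.6 kcal/mol. And where on the path does that transition state lie? The transition state lies at 36% of the stretch of the path in which the bonds change. Judged by how far the bond changes have come, the transition state is early. Along the path the bonds change in one stage.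

And C8-C5 and O4-C3 near the close of the stretch: how far have they come? At 96% of the stretch of the path in which the bonds change the electronic energy at B3LYP-D3(BJ)/def2-SVP in the gas phase is 39.3 kcal/mol below the complex of the two partners, with C8-C5 at 1.60 Å (bond order 0.96), O4-C3 at 1.47 Å (0.97). Even so, at 96% of that stretch the path is not yet at its end: the energy there lies 23.4 kcal/mol above the minimum at the product end of the path. The calculation finds a -62.7 kcal/mol reaction energy in electronic energy between the minima at the two ends of the path at B3LYP-D3(BJ)/def2-SVP in the gas phase. A basis as small as def2-SVP describes oxidised sulfur poorly. With the geometries unchanged, a better level, ωB97M-V/def2-TZVP, gives this step a reaction energy of -54.3 kcal/mol.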